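Two bonds have to be made in `Clc1cccc([N:7]=[N+:8]=[N-:4])c1.C[C:1]1=[CH:6]C1>>C[C@@:1]12C[C@@H:6]1[N:7](c1cccc(Cl)c1)[N:8]=[N:4]2`: N7-C6 and N4-C1. None has to break outright. The step drawn here, read from left to right, is a 1,3-dipolar cycloaddition of an azide to an alkene.

What does the azide bring to the reacting atoms? In `[N-:4]=[N+:8]=[N:7]c1cccc(Cl)c1` the chain of three nitrogens runs N7, N8, N4. N7 is the end that carries the aromatic ring. N8 is the middle atom and bears the formal positive charge. N4 is the open end of the chain, bears the formal negative charge and carries no group at all. The benzene ring has a chlorine atom at the meta position with respect to the carbon bonded to N7, so the chlorine stands on the ring and away from the chain of nitrogens.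

What does the alkene bring? `C[C:1]1=[CH:6]C1` is a cyclopropene: a three-membered ring of C1, C6 and a methylene carbon, with the double bond C6-C1 inside that ring. C1 carries a methyl group, and C6 carries one hydrogen. The methylene carbon is bonded to both C1 and C6, so each alkene carbon has a ring neighbour of the same kind. The two ends of the double bond differ by the methyl group and the hydrogen.

Which end meets which? As drawn, N7, with its aromatic ring, bonds to C6, the carbon with the hydrogen. N4, with no group on it, bonds to C1, the carbon with the methyl group.

What becomes of the bonds already present? C6-C1 drops to a single bond and stays in the three-membered ring. N7-N8 drops to a single bond. N4-N8 is drawn as a double bond on both sides of the arrow. In `C[C@@:1]12C[C@@H:6]1[N:7](c1cccc(Cl)c1)[N:8]=[N:4]2` a ring runs through C1, C6, N7, N8 and N4, and it shares C6-C1 with the three-membered ring. The formal charges of the azide are gone from the drawing, and N7 is now bonded to the aromatic ring, to N8 and to C6.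

What holds the reacting atoms at the top of the path? In the calculation, they form a ring of five atoms at the saddle point, and the path runs from there down to both ends. How far have N7-C6 and N4-C1 come at that point, and where does this step stand among its like?

Counted from the complex of the two partners, the energies are electronic, at B3LYP-D3(BJ)/def2-SVP in the gas phase; how far a bond has come is measured by the share made of its change in Wiberg bond order from end to end of the path. 16.1 kcal/mol is the barrier, -46.7 kcal/mol the reaction energy. At the saddle point N7-C6 measures 2.27 Å (bond order 0.24) and N4-C1 measures 2.23 Å (bond order 0.26).

At the saddle point the two forming bonds have come 25% of their way on the mean; its class, 434 steps computed alike, has a median of 35%, with eight of ten from 26% to 39%: this step lies at the lower edge of that span, within a point of its end. Of these steps the half with a reaction energy of -21.0 kcal/mol or under has its saddle points at a median of 34%, the other half at 37%: in this class the bonds have come less far at the saddle points of the more downhill steps; this step is of the more downhill half. Three classes, computed alike and ordered by their median reaction energies, each with that median and, behind it, the median of how far the bonds have come at its saddle points: a 1,3-dipolar cycloaddition of an azomethine imine to an alkyne, 57 steps: -58.7 kcal/mol, 24%; this step's class, 434 steps: -21.0 kcal/mol, 35%; a loss of dihydrogen from a five-membered ring (a 1,4-elimination across the ring), 128 steps: +10.1 kcal/mol, 47%. In this step's class the bonds have come within 9 points of the class's median in eight of ten or more of the steps: so much to allow for on a next step of the class; less far the more downhill that next step is.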